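Take the reaction as drawn, and read off what sits on each atom of the ring: `C[C:1]1(C)[CH2:6][N:5](c2ccc(C(F)(F)F)cc2)[C:3]1=O>>C[C:1](C)=[CH2:6].O=[C:3]=[N:5]c1ccc(C(F)(F)F)cc1`. As drawn, from left to right, this step is a [2+2] cycloreversion of a beta-lactam to an alkene and an isocyanate.

What do you have on the left? One molecule, `C[C:1]1(C)[CH2:6][N:5](c2ccc(C(F)(F)F)cc2)[C:3]1=O`, built around a four-membered ring of three carbons and one nitrogen. Go round that ring once with the labels: C1 is joined to C3 and to C6, and N5 closes the ring by its bonds to the same two atoms, C3 and C6. Now, which groups sit where? C1 carries two methyl groups and bears no hydrogen. C6 is a methylene carbon with two hydrogens. C3 is the carbonyl carbon, with its oxygen attached by a double bond. N5 carries an aryl group, a benzene ring with a trifluoromethyl group at the para position, directly across that benzene ring from the nitrogen. You can see that N5 therefore has three carbon neighbours, and that C3 links the nitrogen to the dimethyl-substituted carbon.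

Which bonds have to change? Compare the two sides and you find that two ring bonds break, C1-C3 and C6-N5, and they share no atom. What is new on the right? C1-C6 rises to a double bond, and you get the alkene `[CH2:6]=[C:1](C)C`, with the two methyl groups on C1 and two hydrogens on C6. N5-C3 rises to a double bond as well, and you get the isocyanate `O=[C:3]=[N:5]c1ccc(C(F)(F)F)cc1`, in which C3 bears two double bonds, one to N5 and one to oxygen, with the aryl group on N5.

The two barriers are taken from the reactant at its lowest located minimum; one level serves throughout, B3LYP-D3(BJ)/def2-SVP, for geometries and harmonic frequencies too; free energies are for an ideal gas at 1 atm, 298.15 K; in this class one molecule passes through the saddle point. To the electronic barrier are added the changes in zero-point energy and thermal enthalpy and the entropy term, which is minus the temperature times the change in entropy. In free energy the barrier of this step reads 52.8 kcal/mol, in electronic energy 57.3 kcal/mol: they differ by the correction, -4.5 kcal/mol. -1.7 kcal/mol is the entropy term by itself: translation and nearly all rotation of the single molecule carry through to the saddle point unchanged. The class is counted over 46 steps: their median correction is -3.9 kcal/mol, and four in five of them fall between -4.8 kcal/mol and -2.3 kcal/mol; the step told here lies inside that range. The rule to carry over: electronic barrier less 3.9 kcal/mol gives the barrier in free energy, within 1.6 kcal/mol for at least four in five counted steps. Applied here the rule yields 53.4 kcal/mol, the calculation 52.8 kcal/mol; that leaves 0.6 kcal/mol, which is inside the margin.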